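How high is the barrier for this step, when one saddle point seems to carry so many different numbers?

Look at the groups on the reacting atoms in `CC(C)/[CH:3]=[S+:2]/[O-:9].C[C:8]#[C:5]C(F)(F)F>>CC(C)[C@@H:3]1[S:2][O:9][C:8](C)=[C:5]1C(F)(F)F`. C3 carries an isopropyl group and a hydrogen, and its double bond runs to S2, which bears O9. C5 carries the trifluoromethyl group and C8 a methyl group, with a triple bond between them. The bonds C3-C5 and O9-C8 form. The product ring has five atoms: C3, S2, O9, C8 and C5. C3-S2 drops to a single bond and C5-C8 drops to a double bond. The step drawn here, read from left to right, is a 1,3-dipolar cycloaddition of a sulfine (a thiocarbonyl oxide) to an alkyne.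

Before any number, take what the forecaster reasoned from the drawing alone. The forecaster expected the groups on C3 and C5 to get in each other's way along the forming bond. It thought the alkyne would have to bend its substituents out of line. The forecaster reasoned that sulfur in the middle of the dipole should overlap less effectively than a lighter atom. It expected a barrier somewhat above those of the easiest cycloadditions. For the overall energy, the forecaster reasoned that two new sigma bonds should make the step strongly favourable. It expected the weak sulfur-oxygen single bond and the ring to offset part of that gain.

Now we need a common footing. Unless something else is named, an energy here is an electronic energy at ωB97M-V/def2-TZVP on geometries from B3LYP-D3(BJ)/def2-SVP in the gas phase, and a barrier is counted from the separated molecules. On that footing the calculation has a 16.4 kcal/mol barrier in electronic energy above the separated molecules at ωB97M-V/def2-TZVP//B3LYP-D3(BJ)/def2-SVP in the gas phase. The blind forecast of 24.0 kcal/mol for the barrier in electronic energy above the separated molecules at ωB97M-V/def2-TZVP//B3LYP-D3(BJ)/def2-SVP in the gas phase lies 7.6 kcal/mol over the calculated value.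

The same saddle point can be described by other kinds of energy. Take the zero-point term next, which brings us to a 17.5 kcal/mol barrier in electronic energy with zero-point energy above the separated molecules at ωB97M-V/def2-TZVP//B3LYP-D3(BJ)/def2-SVP in the gas phase. Enthalpy is the next kind, with a 16.9 kcal/mol barrier in enthalpy above the separated molecules at ωB97M-V/def2-TZVP//B3LYP-D3(BJ)/def2-SVP in the gas phase. Free energy comes after that, and here the calculation finds a 30.7 kcal/mol barrier in free energy (harmonic, 1 atm) above the separated molecules at ωB97M-V/def2-TZVP//B3LYP-D3(BJ)/def2-SVP in the gas phase. A different treatment of the low modes gives a 31.3 kcal/mol barrier in free energy (low modes after Grimme, 1 atm) above the separated molecules at ωB97M-V/def2-TZVP//B3LYP-D3(BJ)/def2-SVP in the gas phase.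

There is one more choice to make. The standard state of a dissolved species is a concentration of a mole per litre, in place of a fixed gas pressure. With that choice the count comes to a 28.8 kcal/mol barrier in free energy (harmonic, 1 M) above the separated molecules at ωB97M-V/def2-TZVP//B3LYP-D3(BJ)/def2-SVP in the gas phase. The other treatment of the low modes then leaves a 29.4 kcal/mol barrier in free energy (low modes after Grimme, 1 M) above the separated molecules at ωB97M-V/def2-TZVP//B3LYP-D3(BJ)/def2-SVP in the gas phase.

So far the count started at the separated molecules. The two partners can also sit side by side, and that gives a second starting point. From there the calculation has a 22.8 kcal/mol barrier in electronic energy above the complex of the two partners at ωB97M-V/def2-TZVP//B3LYP-D3(BJ)/def2-SVP in the gas phase. The matching free-energy figure is a 25.0 kcal/mol barrier in free energy (low modes after Grimme, 1 M) above the complex of the two partners at ωB97M-V/def2-TZVP//B3LYP-D3(BJ)/def2-SVP in the gas phase.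

Last comes where the step leads. The calculation gives a reaction energy in electronic energy between the separate, relaxed molecules of the two sides at ωB97M-V/def2-TZVP//B3LYP-D3(BJ)/def2-SVP in the gas phase that comes to -59.4 kcal/mol. The blind forecast of -32.0 kcal/mol for the reaction energy in electronic energy between the separate, relaxed molecules of the two sides at ωB97M-V/def2-TZVP//B3LYP-D3(BJ)/def2-SVP in the gas phase lies 27.4 kcal/mol over the calculated value. The path itself has a reaction energy in electronic energy between the minima at the two ends of the path at ωB97M-V/def2-TZVP//B3LYP-D3(BJ)/def2-SVP in the gas phase that comes to -53.0 kcal/mol.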